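Read the reacting atoms in `O=c1o[cH:8][cH:2][cH:5][cH:9]1.CC(=O)/[CH:1]=[CH:7]/Cl>>CC(=O)[C@@H:1]1[C@H:9]2C(=O)O[C@H:8]([CH:2]=[CH:5]2)[C@H:7]1Cl` one by one. C8 carries the ring oxygen of the lactone, and C9 is bonded to the ring carbonyl carbon. In the other partner, C1 carries the acetyl group and C7 carries a chlorine atom.

The step drawn here, read from left to right, is a Diels-Alder reaction of a 2-pyrone with an alkene.

Which bonds must change? Two bonds form, C9-C1 and C8-C7. C9-C5, C2-C8 and C1-C7 each drop to a single bond, and C5-C2 rises to a double bond.

What should this cost, and what should it pay? The forecaster reasoned that the acetyl group would lower the empty orbital of the alkene. It reasoned that the ring oxygen would raise the electron density at the ends of the diene, so that the partners should be reasonably well matched. The forecaster thought the chlorine on C7 would neither help nor hurt much. It expected the s-cis arrangement of the carbonyl group conjugated with the alkene to give some extra help at C1. The forecaster reasoned that delocalization in the lactone ring would be lost on cycloaddition. That loss should raise the barrier and reduce the energy released. The forecaster still expected a downhill reaction from two sigma bonds replacing two pi bonds.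

How high is the barrier? What follows is electronic energy at ωB97M-V/def2-TZVP on geometries from B3LYP-D3(BJ)/def2-SVP in the gas phase, with each barrier counted from the separated molecules, wherever nothing else is named. The calculation finds a 19.3 kcal/mol barrier above the separated molecules, in electronic energy at ωB97M-V/def2-TZVP//B3LYP-D3(BJ)/def2-SVP in the gas phase. The blind forecast of 18.5 kcal/mol for the barrier in electronic energy above the separated molecules at ωB97M-V/def2-TZVP//B3LYP-D3(BJ)/def2-SVP in the gas phase turned out 0.8 kcal/mol too low, which counts as a hit.

What becomes of that number as the kind of energy changes? Zero-point energy is the vibrational energy that a molecule keeps even at absolute zero. Counting it leaves a 20.6 kcal/mol barrier above the separated molecules, in electronic energy with zero-point energy at ωB97M-V/def2-TZVP//B3LYP-D3(BJ)/def2-SVP in the gas phase. The barrier, counted from the separated molecules, rises by 1.3 kcal/mol when electronic energy with zero-point energy takes the place of electronic energy at B3LYP-D3(BJ)/def2-SVP in the gas phase. Enthalpy gives a 19.9 kcal/mol barrier above the separated molecules, in enthalpy at ωB97M-V/def2-TZVP//B3LYP-D3(BJ)/def2-SVP in the gas phase. Free energy is the next kind, with a 34.3 kcal/mol barrier above the separated molecules, in free energy (harmonic, 1 atm) at ωB97M-V/def2-TZVP//B3LYP-D3(BJ)/def2-SVP in the gas phase. The treatment of the low modes comes next, with a 34.8 kcal/mol barrier above the separated molecules, in free energy (low modes after Grimme, 1 atm) at ωB97M-V/def2-TZVP//B3LYP-D3(BJ)/def2-SVP in the gas phase. The standard state is the remaining choice, and here the calculation arrives at a 32.4 kcal/mol barrier above the separated molecules, in free energy (harmonic, 1 M) at ωB97M-V/def2-TZVP//B3LYP-D3(BJ)/def2-SVP in the gas phase and a 32.9 kcal/mol barrier above the separated molecules, in free energy (low modes after Grimme, 1 M) at ωB97M-V/def2-TZVP//B3LYP-D3(BJ)/def2-SVP in the gas phase.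

How far does the level of theory move the number? Keeping the structures of the saddle point and of the minima on both sides as B3LYP-D3(BJ)/def2-SVP gave them, the barrier in electronic energy above the separated molecules in the gas phase is 15.0 kcal/mol at B3LYP-D3(BJ)/def2-SVP, 15.6 kcal/mol at PBE0-D3(BJ)/def2-TZVP, 18.7 kcal/mol at ωB97X-D/def2-SVP and 19.3 kcal/mol at ωB97M-V/def2-TZVP. In electronic energy in the gas phase, the change from B3LYP-D3(BJ)/def2-SVP to PBE0-D3(BJ)/def2-TZVP//B3LYP-D3(BJ)/def2-SVP moves the barrier, counted from the separated molecules, by 0.6 kcal/mol: the two values count as about the same. In electronic energy in the gas phase, the change from B3LYP-D3(BJ)/def2-SVP to ωB97X-D/def2-SVP//B3LYP-D3(BJ)/def2-SVP raises the barrier, counted from the separated molecules, by 3.7 kcal/mol.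

Where does the step lead? The path ends on a -21.6 kcal/mol reaction energy between the minima at the two ends of the path, in electronic energy at ωB97M-V/def2-TZVP//B3LYP-D3(BJ)/def2-SVP in the gas phase. The same pair of minima shows a -13.7 kcal/mol reaction energy between the minima at the two ends of the path, in electronic energy at B3LYP-D3(BJ)/def2-SVP in the gas phase. The two sides have a -29.2 kcal/mol reaction energy between the separate, relaxed molecules of the two sides, in electronic energy at ωB97M-V/def2-TZVP//B3LYP-D3(BJ)/def2-SVP in the gas phase. The blind forecast of -24.0 kcal/mol for the reaction energy in electronic energy between the separate, relaxed molecules of the two sides at ωB97M-V/def2-TZVP//B3LYP-D3(BJ)/def2-SVP in the gas phase turned out 5.2 kcal/mol too high.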